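What is the barrier of the step `CC(C)[C@@]1(C)C[C@@:5]2(C)[N:8]=[CH:4][C@@H:3]1[N:2]=[N:1]2>>CC(C)[C@@]1(C)C[C:5](C)=[N:8][CH:4]=[CH:3]1.[N:2]#[N:1]`, and how does that number move with the way it is counted?

C5-N1 and N2-C3 are the two bonds that break, and no bond forms between atoms that were unbonded at the start. N1 and N2 depart as dinitrogen, `N#N`. In the remaining skeleton, C5-N8 rises to a double bond, C3-C4 rises to a double bond and C4-N8 drops to a single bond. What stays behind is `CC1=NC=C[C@@](C)(C(C)C)C1`, a single six-membered ring holding one nitrogen atom. The step drawn here, read from left to right, is a retro-Diels-Alder loss of dinitrogen from the bicyclic adduct of an azine and an alkene.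

How high does the saddle point stand above the reactant? How far does that figure move with the kind of energy, with the level of theory and with the medium? And where does the step end?

Barriers are counted from the reactant at its lowest located minimum; unless something else is named they are given in electronic energy, in the gas phase, at ωB97M-V/def2-TZVP//B3LYP-D3(BJ)/def2-SVP. The saddle point stands at a 12.7 kcal/mol barrier in electronic energy above the reactant at its lowest located minimum at ωB97M-V/def2-TZVP//B3LYP-D3(BJ)/def2-SVP in the gas phase.

Now the kinds of energy, in turn. Zero-point energy brings a 10.8 kcal/mol barrier in electronic energy with zero-point energy above the reactant at its lowest located minimum at ωB97M-V/def2-TZVP//B3LYP-D3(BJ)/def2-SVP in the gas phase. Enthalpy comes to an 11.0 kcal/mol barrier in enthalpy above the reactant at its lowest located minimum at ωB97M-V/def2-TZVP//B3LYP-D3(BJ)/def2-SVP in the gas phase. The free energy gives a 10.4 kcal/mol barrier in free energy (harmonic, 1 atm) above the reactant at its lowest located minimum at ωB97M-V/def2-TZVP//B3LYP-D3(BJ)/def2-SVP in the gas phase. With the low modes treated after Grimme, the step has a 10.5 kcal/mol barrier in free energy (low modes after Grimme, 1 atm) above the reactant at its lowest located minimum at ωB97M-V/def2-TZVP//B3LYP-D3(BJ)/def2-SVP in the gas phase. For a dissolved species, the standard state of a free energy is the fixed reference concentration at which that species is counted, in place of a reference pressure. On that footing the harmonic treatment gives a 10.4 kcal/mol barrier in free energy (harmonic, 1 M) above the reactant at its lowest located minimum at ωB97M-V/def2-TZVP//B3LYP-D3(BJ)/def2-SVP in the gas phase. The treatment after Grimme gives a 10.5 kcal/mol barrier in free energy (low modes after Grimme, 1 M) above the reactant at its lowest located minimum at ωB97M-V/def2-TZVP//B3LYP-D3(BJ)/def2-SVP in the gas phase.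

The kinds can also be compared at the level that supplied the geometries. For zero-point energy, going from electronic energy to electronic energy with zero-point energy at B3LYP-D3(BJ)/def2-SVP in the gas phase lowers the barrier, counted from the reactant at its lowest located minimum, by 1.9 kcal/mol. For enthalpy, going from electronic energy to enthalpy at B3LYP-D3(BJ)/def2-SVP in the gas phase lowers the barrier, counted from the reactant at its lowest located minimum, by 1.7 kcal/mol. For free energy, going from electronic energy to free energy (harmonic, 1 atm) at B3LYP-D3(BJ)/def2-SVP in the gas phase lowers the barrier, counted from the reactant at its lowest located minimum, by 2.3 kcal/mol.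

Next comes the level of theory, with the structures held as they are. Keeping the structures of the saddle point and of the minima on both sides as B3LYP-D3(BJ)/def2-SVP gave them, the barrier in electronic energy above the reactant at its lowest located minimum in the gas phase is 9.1 kcal/mol at B3LYP-D3(BJ)/def2-SVP, 12.6 kcal/mol at PBE0-D3(BJ)/def2-SVP, 13.3 kcal/mol at ωB97X-D/6-311+G(d,p) and 12.7 kcal/mol at ωB97M-V/def2-TZVP. Measured against the level of the geometries, in electronic energy in the gas phase, the change from B3LYP-D3(BJ)/def2-SVP to PBE0-D3(BJ)/def2-SVP//B3LYP-D3(BJ)/def2-SVP raises the barrier, counted from the reactant at its lowest located minimum, by 3.5 kcal/mol. For a range-separated comparison, in electronic energy in the gas phase, the change from B3LYP-D3(BJ)/def2-SVP to ωB97X-D/6-311+G(d,p)//B3LYP-D3(BJ)/def2-SVP raises the barrier, counted from the reactant at its lowest located minimum, by 4.2 kcal/mol.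

Last comes the medium, with four continuum treatments. Two treatments of one solvent stand first. Going from the gas phase to a conductor-like polarizable continuum model of acetonitrile at B3LYP-D3(BJ)/def2-SVP, in electronic energy, raises the barrier, counted from the reactant at its lowest located minimum, by 1.7 kcal/mol. Going from the gas phase to the SMD (solvation model based on density) continuum model of acetonitrile at B3LYP-D3(BJ)/def2-SVP, in electronic energy, raises the barrier, counted from the reactant at its lowest located minimum, by 2.0 kcal/mol. Two treatments of a second solvent stand beside them. Going from the gas phase to a conductor-like polarizable continuum model of toluene at B3LYP-D3(BJ)/def2-SVP, in electronic energy, moves the barrier, counted from the reactant at its lowest located minimum, by 0.9 kcal/mol, which counts as about the same. Going from the gas phase to the SMD (solvation model based on density) continuum model of toluene at B3LYP-D3(BJ)/def2-SVP, in electronic energy, moves the barrier, counted from the reactant at its lowest located minimum, by 0.9 kcal/mol, which counts as about the same.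

The step ends with a reaction energy of -37.1 kcal/mol in electronic energy between the minima at the two ends of the path at B3LYP-D3(BJ)/def2-SVP in the gas phase. It also shows a reaction energy of -39.1 kcal/mol in electronic energy between the minima at the two ends of the path at ωB97M-V/def2-TZVP//B3LYP-D3(BJ)/def2-SVP in the gas phase.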